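Can you walk me through this step, bond by bond: `C[C:7](C)(c1ccc(Cl)cc1)[C:1](=[O:8])[N-:4][Cl:2]>>C[C:7](C)(c1ccc(Cl)cc1)[N:4]=[C:1]=[O:8].[Cl-:2]`?

Gladly, and we begin with the bonds themselves. C7-N4 has to form, while C7-C1 and N4-Cl2 have to break. The step drawn here, read from left to right, is a Hofmann rearrangement of an N-haloamide anion to an isocyanate and a halide ion.

Now look at the atoms involved. C7 carries two methyl groups, a chlorophenyl ring and C1. C1 is the carbonyl carbon, with O8 on it and N4 next to it. N4 bears the formal negative charge and also holds Cl2. On the product side, C7 sits on N4, C1 stands between N4 and O8, and Cl2 has left as a chloride ion. C1-N4 rises to a double bond. So C7 has to shift from C1 to N4, and Cl2 has to leave N4.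

That raises several questions. Does all this happen in a single passage, or does an intermediate appear on the way? How long are the three bonds at the saddle point, and how far has each one come? Where does the negative charge sit by then? What motion carries the molecule across? And how high is the barrier?

The path runs in one stage. The transition state has C7-N4 at 2.26 Å and C7-C1 at 1.84 Å and N4-Cl2 at 2.36 Å at the transition state. For comparison, the starting anion has C7-C1 at 1.57 Å at the reactant end of the path and N4-Cl2 at 1.81 Å. At the other side of the path stands C7-N4 at 1.45 Å at the product end of the path.

Lengths are one measure of progress, and bond orders are another. Bond orders are Wiberg bond orders in the IAO basis and charges are IAO charges, at B3LYP-D3(BJ)/ma-def2-SVP (with p functions on hydrogen). N4-Cl2 has made 60% of its change in bond order at the transition state, C7-C1 has made 44% of its change in bond order, and C7-N4 has made 19% of its change in bond order. Along the path C7-N4 lags behind N4-Cl2. The three forming and breaking bonds have made 41% of their change in bond order on average at the transition state, and this is a central transition state.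

Now follow the charge as the chlorine departs. The starting anion has -0.14 e on Cl2 at the reactant end of the path, and the saddle point has -0.66 e on Cl2 at the transition state. For the nitrogen, the same two points show -0.54 e on N4 at the reactant end of the path and -0.35 e on N4 at the transition state.

The motion across the saddle point comes from its vibrations, where the calculation finds a single imaginary frequency of 441i cm-1. In that mode, C7-C1 makes up 47% of the stretching of the three forming and breaking bonds in the imaginary mode, N4-Cl2 makes up 44% of the stretching of the three forming and breaking bonds in the imaginary mode, and C7-N4 makes up 9% of the stretching of the three forming and breaking bonds in the imaginary mode.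

That leaves the energies. Unless something else is named, an energy here is an electronic energy at PBE0-D3(BJ)/def2-TZVP on geometries from B3LYP-D3(BJ)/ma-def2-SVP (with p functions on hydrogen) in a conductor-like polarizable continuum model of water and a barrier is counted from the minimum at the reactant end of the path; the geometries were optimised in that medium too. The climb to the saddle point comes out as a barrier of 19.6 kcal/mol in electronic energy above the minimum at the reactant end of the path at PBE0-D3(BJ)/def2-TZVP//B3LYP-D3(BJ)/ma-def2-SVP (with p functions on hydrogen) in a conductor-like polarizable continuum model of water. The step ends with a -41.7 kcal/mol reaction energy in electronic energy between the minima at the two ends of the path at PBE0-D3(BJ)/def2-TZVP//B3LYP-D3(BJ)/ma-def2-SVP (with p functions on hydrogen) in a conductor-like polarizable continuum model of water.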